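In `CC(C)(c1ccccc1)[C:6]#[CH:4].C[B:9](Cl)[Cl:7]>>CC(C)(c1ccccc1)/[C:6](=[CH:4]/[Cl:7])[B:9](C)Cl` two bonds have to be made, C6-B9 and C4-Cl7, and one has to be broken, B9-Cl7. Read the drawing with care. C6 is the inner alkyne carbon and carries the quaternary carbon with its two methyl groups and its phenyl group; C4 is the alkyne end and bears the hydrogen. B9 carries a methyl group and two chlorines, and Cl7 is one of these two. The other chlorine stays on B9. On the right, B9 is bonded to C6 and Cl7 to C4, and C6-C4 is drawn double where the left side has it triple. The step drawn here, read from left to right, is a haloboration of an alkyne, boron and the halogen adding to one side over four centres. The drawing names the partners of each atom at the two ends, and that is all a sceptic may take from it.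

Every claim beyond that needs a number, and every number needs its terms. Unless the sentence names something else, read every energy as electronic energy at B3LYP-D3(BJ)/def2-SVP in the gas phase and every barrier as measured from the complex of the two partners. Further, by bond order is meant the Wiberg bond order in the IAO basis, by charge the IAO charge.

Three bonds, then, and three distances to check. What do C6-B9, C4-Cl7 and B9-Cl7 measure partway up the climb? 25% of the way along the stretch of the path in which the bonds change, the electronic energy at B3LYP-D3(BJ)/def2-SVP in the gas phase lies 19.6 kcal/mol above the complex of the two partners; C6-B9 measures 2.04 Å (bond order 0.31), C4-Cl7 measures 2.65 Å (0.03), B9-Cl7 measures 1.86 Å (0.95).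

The saddle point itself comes next. Where does the transition state lie? 42% of the stretch of the path in which the bonds change lies before the transition state. How high does it stand? The calculation finds a barrier of 23.3 kcal/mol in electronic energy above the complex of the two partners at B3LYP-D3(BJ)/def2-SVP in the gas phase. Beside it stands a barrier of 24.9 kcal/mol in electronic energy above the complex of the two partners at ωB97M-V/def2-TZVP//B3LYP-D3(BJ)/def2-SVP in the gas phase. And how far have the bonds themselves come by then? Early or late is judged here by the bond orders: on average the three forming and breaking bonds have come 40% of their way at the transition state (early under 40%, late over 60%), which makes it central; the place on the way, in per cent of the stretch, is a second measure.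

Do the two new bonds, C6-B9 and C4-Cl7, change together, or one after the other? Along the path C4-Cl7 lags behind C6-B9. On the stretch itself, C6-B9 is half changed at 35% of the stretch of the path in which the bonds change, and C4-Cl7 is half changed at 53% of that stretch. And the two bonds of the chlorine, C4-Cl7 and B9-Cl7: does one wait for the other? Along the path C4-Cl7 and B9-Cl7 change together. The path has a single stage.

One more check on Cl7, the atom that changes partners. What ties Cl7 to B9 and to C4 once the stretch runs out? 99% of the way along the stretch of the path in which the bonds change, the electronic energy at B3LYP-D3(BJ)/def2-SVP in the gas phase lies 4.4 kcal/mol below the complex of the two partners; C6-B9 measures 1.57 Å (bond order 0.94), C4-Cl7 measures 1.79 Å (0.98), B9-Cl7 measures 2.63 Å (0.13).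

At 99% of that stretch the path is not yet at its end: the energy there lies 5.0 kcal/mol above the minimum at the product end of the path. The step has a reaction energy that comes to -9.4 kcal/mol in electronic energy between the minima at the two ends of the path at B3LYP-D3(BJ)/def2-SVP in the gas phase.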